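A: Read the two reactants as drawn, `[H]/N=[C:2]1\[NH:5][C:7]1(/N=N/[H])[CH3:8]` and `[H]/N=[C:2]1\[NH:5][C:7]1(C(C)(C)O)[CH3:8]`. Each is a three-membered ring of C2, N5 and C7. C2 bears an imine nitrogen outside the ring, and C7 bears the methyl carbon C8 plus one further group.

B: And that further group is the one change?

A: Yes. It is a trans diazenyl group in one member and a 2-hydroxypropan-2-yl group in the other. It sits directly on C7, an atom that gives up a bond.

B: Which bonds change between reactant and product?

A: C2-N5 breaks and opens the ring. C8-C7 breaks, and C8-C2 forms. For the diazenyl (trans) member the whole change is `[H]/N=[C:2]1\[NH:5][C:7]1(/N=N/[H])[CH3:8]>>[H]/N=N/[C:7]([C:2](=N)[CH3:8])=[N:5]\[H]`. The reacting atoms C2, N5, C7 and C8 make a ring of four atoms at the saddle point.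

B: What would one expect from the structures alone?

A: The forecaster reasoned that C7 changes most, giving up the methyl group while taking up the lone pair of N5. It expected C7 to become electron-deficient at the saddle point. The forecaster thought the diazenyl group would line up with the growing double bond between C7 and N5 and would push electron density toward C7. The saturated group was expected to give only weak donation. The forecaster therefore expected the diazenyl (trans) member to have the lower barrier by a moderate margin.

B: Give me the conventions before any energy.

A: For all that comes now, energies are given in electronic energy at B3LYP-D3/TZVP in the gas phase, unless something else is named, and a barrier is counted from the reactant as the data set optimised it on its own. The energies are the RGD1 data set's own, at B3LYP-D3/TZVP; the set assigned each saddle point to its reaction with a trained classifier and reports no path followed from any of them at a DFT level; bond orders and charges are ours, at B3LYP-D3(BJ)/def2-SVP on the data set's geometries.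

B: Now the two barriers.

A: The blind forecast that the diazenyl (trans) member would have the lower barrier holds: the barrier in electronic energy at B3LYP-D3/TZVP in the gas phase (above the reactant as the data set optimised it on its own) for the diazenyl (trans) member, 62.2 kcal/mol, is lower than that for the 2-hydroxypropan-2-yl member, 64.3 kcal/mol.

B: And the size of the gap?

A: In the calculation, the barrier in electronic energy at B3LYP-D3/TZVP in the gas phase (above the reactant as the data set optimised it on its own) of the diazenyl (trans) member lies 2.1 kcal/mol below that of the 2-hydroxypropan-2-yl member. On that margin, the blind forecast of 3.0 kcal/mol for the gap by which the diazenyl (trans) member would lie below the other, both barriers taken in electronic energy at B3LYP-D3/TZVP in the gas phase (above the reactant as the data set optimised it on its own), came out 0.9 kcal/mol too large, which counts as a hit.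

B: Where does each step come out in energy?

A: The two product sides compare like this: the reaction energy in electronic energy at B3LYP-D3/TZVP in the gas phase (between the molecules of the two sides, each as the data set optimised it on its own) for the 2-hydroxypropan-2-yl member, -19.9 kcal/mol, is lower than that for the diazenyl (trans) member, -18.4 kcal/mol.

B: Then the saddle points. What do bond order and charge mean here?

A: A word on terms: by bond order is meant the Wiberg bond order in the IAO basis, by charge the IAO charge, at B3LYP-D3(BJ)/def2-SVP on the data set's geometries. For both saddle points, the transition state is central in both members.

B: The varied group is on C7. I would ask about the ring bond and the methyl bonds in the diazenyl (trans) member.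

A: There C2-N5 is further along than C8-C7 at the transition state of the diazenyl (trans) member, and at the transition state of the diazenyl (trans) member, C8-C2 is less advanced than C8-C7.

B: And the 2-hydroxypropan-2-yl member?

A: C2-N5 is further along than C8-C7 at the transition state of the 2-hydroxypropan-2-yl member, and at the transition state of the 2-hydroxypropan-2-yl member, C8-C2 is less advanced than C2-N5.

B: What do the two share?

A: Several things: the two members are about the same in the C8-C7 distance, the C2-N5 distance, the charge on C8 and the charge on N5, all at the transition state.

B: The charges on the two ring carbons, then.

A: For the carbon with the varied group, the charge on C7 at the transition state of the diazenyl (trans) member, 0.23 e, is more positive than that at the transition state of the 2-hydroxypropan-2-yl member, 0.15 e. For its neighbour, the charge on C2 at the transition state of the diazenyl (trans) member, 0.30 e, is more positive than that at the transition state of the 2-hydroxypropan-2-yl member, 0.26 e.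

B: That leaves the bond to the incoming methyl.

A: The optimised structures show that C8-C2 at the transition state of the diazenyl (trans) member, 2.19 Å, is longer than that bond at the transition state of the 2-hydroxypropan-2-yl member, 2.11 Å.

B: Does the C8-C2 distance go along with the barrier here?

A: In this pair the lower barrier in electronic energy at B3LYP-D3/TZVP in the gas phase goes with the longer C8-C2 distance at the transition state.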